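`COC(=O)[C:4]#[N+:1][S-:6].C[CH:5]=[O:7]`

Let us put the two molecules on the board and read them. In the left-hand one, the carbon C4 carries a methyl ester group and is triply bonded to N1. N1 bears a positive formal charge and is bonded in turn to S6, which bears a negative formal charge and has no other neighbour. In the partner, C5 carries a methyl group and a hydrogen, and it is doubly bonded to O7. So the ester group stands right next to one reacting end, and the methyl group right next to another. Here is the reaction as drawn: `COC(=O)[C:4]#[N+:1][S-:6].C[CH:5]=[O:7]>>COC(=O)[C:4]1=[N:1][S:6][C@H:5](C)[O:7]1`. The step drawn here, read from left to right, is a 1,3-dipolar cycloaddition of a nitrile sulfide to a carbonyl group.

The drawing tells us which bonds are new. C4-O7 forms and S6-C5 forms, and each joins one molecule to the other. As drawn, C4-N1 is triple on the left and double on the right, and O7-C5 drops to a single bond. The product as drawn holds a five-membered ring, and the ester group and the methyl group both stand on that ring. The formal charges of the left-hand molecule are gone on the right. The energy along the path is the next thing to ask about, and for that we turn to the calculation. What follows is electronic energy at B3LYP-D3(BJ)/def2-SVP in the gas phase, with each barrier counted from the complex of the two partners, wherever nothing else is named. The bond orders are of Wiberg's kind, in the IAO basis and the charges are IAO charges.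

Let us walk along the path from the reactant end. Take C4 and O7, and S6 and C5, at a point on the climb: the point at 27% of the stretch of the path in which the bonds change has an electronic energy at B3LYP-D3(BJ)/def2-SVP in the gas phase of 9.8 kcal/mol above the complex of the two partners, with 2.19 Å for C4-O7 (bond order 0.13), 2.81 Å for S6-C5 (0.15).

Where does the transition state lie? 46% of the stretch of the path in which the bonds change lies before the transition state.

How high is it? The climb comes out as a barrier that comes to 12.3 kcal/mol above the complex of the two partners, in electronic energy at B3LYP-D3(BJ)/def2-SVP in the gas phase. Right beside it stands a barrier that comes to 12.6 kcal/mol above the complex of the two partners, in electronic energy at ωB97M-V/def2-TZVP//B3LYP-D3(BJ)/def2-SVP in the gas phase.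

How far have the two forming bonds come there? Early or late is judged here by the bond orders: on average the two forming bonds have come 32% of their way at the transition state (early under 40%, late over 60%), which makes it early; the place on the way, in per cent of the stretch, is a second measure. Along the path the bonds change in one stage.

Past the transition state we look again at C4 and O7, and at S6 and C5: the point at 77% of the stretch of the path in which the bonds change has an electronic energy at B3LYP-D3(BJ)/def2-SVP in the gas phase of 3.4 kcal/mol below the complex of the two partners, with 1.50 Å for C4-O7 (bond order 0.86), 2.38 Å for S6-C5 (0.69). From the point at 77% of that stretch the energy has 21.4 kcal/mol yet to fall to the minimum at the product end of the path. The calculation finds a reaction energy of -24.8 kcal/mol between the minima at the two ends of the path, in electronic energy at B3LYP-D3(BJ)/def2-SVP in the gas phase. With the geometries unchanged, a better level, ωB97M-V/def2-TZVP, gives this step a reaction energy of -35.9 kcal/mol.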